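Here is the step as drawn, with the reacting atoms labelled: `Fc1cc(F)cc(-c2cc[c:2]([N:1]=[N+:7]=[N-:5])[n:3]c2)c1>>Fc1cc(F)cc(-c2cc[c:2]3[n:1][n:7][n:5][n:3]3c2)c1`. Look at what sits on those atoms. C2 is a carbon of a pyridine ring and carries the azide group through N1, with N7 in the middle of the chain and N5 at its free end. Right next to C2 in the ring stands N3, the pyridine nitrogen, which carries no substituent of its own. The other ring neighbour of C2 is a carbon with a hydrogen on it, and the same goes for the other ring neighbour of N3. The one further substituent on the pyridine sits on the ring carbon opposite C2: a phenyl ring with two fluorines, each meta to the link between the two rings. Neither fluorine stands on or next to a reacting atom. As drawn, the azide group carries formal charges, plus on N7 and minus on N5, and the product carries none.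

As drawn, from left to right, this step is an azide-tetrazole ring closure.

Now follow the atoms. Walk along the chain from the pyridine nitrogen: N3, C2, N1, N7, N5. A bond between the two ends of that chain closes a ring, and that is the one new bond of the step: N3-N5 forms. As drawn, no bond breaks, and every atom joined to another in the azide stays joined to it in the product. C2-N1, a single bond in the reactant, gains double-bond character in the product. The product has a five-membered ring fused to the six-membered pyridine ring, and the two rings share one bond. The members of the new ring are C2, N1, N7, N5 and N3, and the shared bond runs between C2 and N3. N5 has gone from the free end of a chain to a ring atom bonded to both N7 and N3. The difluorophenyl group stays on its carbon throughout. Reactant and product are isomers, with the same atoms in both.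

A bond's progress is the share made of its change in Wiberg bond order from end to end of the path; the energies, electronic, in the gas phase, at B3LYP-D3(BJ)/def2-SVP, count from the minimum at the reactant end of the path. The barrier comes to 20.9 kcal/mol, the reaction energy to +2.2 kcal/mol. The saddle point has N3-N5 at 1.97 Å (bond order 0.46). The 382 steps of its class, computed alike, have a median of 36% for how far the forming bond has come at the saddle point, and eight of ten lie between 23% and 39%; here it is 37%: this step lies inside that span. Up to a reaction energy of +0.9 kcal/mol, their median, these steps make up the half with the lower reaction energies, with saddle points at a median of 25%; the other half at 38%: in this class the bonds have come less far at the saddle points of the steps with the lower reaction energies; this step is of the half with the higher reaction energies. Over 87 classes computed alike the classes' saddle points lie at a median of 27% in the most downhill third of the classes, by their median reaction energies (-107.9 kcal/mol to -31.5 kcal/mol), of 39% in the middle third and of 51% in the third at the uphill end (-9.5 kcal/mol to +39.7 kcal/mol); this step's class, at +0.9 kcal/mol, stands in the last third; for related steps textbooks know this direction, the more downhill the earlier the saddle point, as the Hammond postulate. With the geometries unchanged, a better level, ωB97M-V/def2-TZVP, gives this step a reaction energy of -3.6 kcal/mol. In electronic energy the step is therefore downhill, not uphill. At ωB97M-V/def2-TZVP the median reaction energy for this step's class would be about -5 kcal/mol in place of +0.9 kcal/mol, so over half of the steps counted for it are downhill, not uphill.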